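In `[CH2:6]=[N+:3]=[N-:8].O=C1N(C2CC2)C(=O)[CH:4]=[CH:1]1>>O=C1N(C2CC2)C(=O)[C@@H:4]2[N:8]=[N:3][CH2:6][C@H:1]12` two bonds have to be made, C6-C1 and N8-C4, and none breaks outright: C6-N3 drops to a single bond, and C1-C4 drops to a single bond. The step drawn here, read from left to right, is a 1,3-dipolar cycloaddition of a diazo compound to an alkene. On the left stands diazomethane, `[CH2:6]=[N+:3]=[N-:8]`. Its C6 is a methylene end carrying two hydrogens and double-bonded to N3, which bears the formal positive charge; N3 is in turn double-bonded to the terminal N8, which bears the formal negative charge. The partner, `O=C1[CH:1]=[CH:4]C(=O)N1C1CC1`, is a maleimide: a ring of five atoms in which C1 and C4 are joined by the double bond. Each of these two carbons carries one hydrogen and is bonded to a carbonyl carbon, and the two carbonyl carbons are linked through the ring nitrogen, which bears a cyclopropyl group. On the right stands one bicyclic molecule, `O=C1[C@H:1]2[CH2:6][N:3]=[N:8][C@H:4]2C(=O)N1C1CC1`. In it C6 is a ring methylene linking N3 to C1, and N8 is bonded to C4; the atoms C1, C4, N8, N3 and C6 make up a further ring of five atoms, which shares C1 and C4 with the imide ring. N3 and N8 carry no formal charge in the product, and C1 and C4 are stereocentres there. Each reaction energy is taken between the separate, relaxed molecules of the two sides; the geometries come from B3LYP-D3(BJ)/def2-SVP and stay the same at both levels; the comparison is of electronic energies in the gas phase. This step's reaction energy reads -29.1 kcal/mol at B3LYP/def2-SVP and -35.0 kcal/mol at B3LYP-D3(BJ)/def2-SVP; that is a shift of -5.9 kcal/mol. Within the class, over 719 counted steps, the shift has its median at -7.8 kcal/mol; -9.7 kcal/mol to -6.3 kcal/mol holds eight of ten; this step, one of those counted, lies over that span. With a further step of this class in hand, take 7.8 kcal/mol off its reaction energy at B3LYP/def2-SVP to estimate the one at B3LYP-D3(BJ)/def2-SVP, give or take 1.9 kcal/mol (how far that span reaches from its median); that margin is on the change of level alone. On this step: -29.1 kcal/mol less 7.8 kcal/mol gives -36.9 kcal/mol, where B3LYP-D3(BJ)/def2-SVP gives -35.0 kcal/mol, 1.9 kcal/mol away, inside the margin; since the margin is the span's longer side, a step beyond the end nearer the median can still lie inside it.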